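`C[S:5]CC1CC1.N#C[CH2:9][Br:8]`

Start with what sits on the two reacting atoms. Sulfur S5 carries a methyl group on one side and a cyclopropylmethyl group on the other. Carbon C9 is a methylene end that bears a cyano group and the bromine Br8. The ring in the side chain on the sulfide has three carbons. The reaction as drawn is `C[S:5]CC1CC1.N#C[CH2:9][Br:8]>>C[S@@+:5](CC1CC1)[CH2:9]C#N.[Br-:8]`. The step drawn here, read from left to right, is a bimolecular alkylation of a sulfide by an alkyl halide to a sulfonium salt. The drawing names the bonds in play: S5-C9 forms and C9-Br8 breaks. On the right-hand side sulfur bears three carbon groups and a positive charge, and Br8 is a free bromide.

Nothing here needs a computer yet. The forecaster pictured S5 attacking C9 from the side opposite Br8. From the structures one would expect the cyano group on C9 to make that attack easier. The forecaster reasoned that bromide should be a good leaving group. It thought the cyclopropylmethyl group should do little to hinder sulfur. The forecaster concluded that these points should keep the barrier down. On timing, the forecaster argued that breaking C9-Br8 would be the costly part. It reasoned that S5-C9 should therefore run ahead of C9-Br8. The forecaster judged that the medium would hold the charged products well, and that the transition state should sit centrally on the path. The path should run in one stage through a single transition state.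

Now for the calculation. Unless something else is named, an energy here is an electronic energy at B3LYP-D3(BJ)/ma-def2-SVP (with p functions on hydrogen) in a conductor-like polarizable continuum model of acetonitrile, and a barrier is counted from the complex of the two partners; the geometries were optimised in that medium too. By bond order is meant the Wiberg bond order in the IAO basis, by charge the IAO charge. The atoms to watch are S5, C9 and Br8, and the two distances between them. 23% into the stretch of the path in which the bonds change, the electronic energy at B3LYP-D3(BJ)/ma-def2-SVP (with p functions on hydrogen) in a conductor-like polarizable continuum model of acetonitrile stands at 8.7 kcal/mol above the complex of the two partners; S5-C9 is 2.72 Å long (bond order 0.16), C9-Br8 is 2.26 Å long (0.72).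

Where does the transition state lie? The transition state comes at 48% of the stretch of the path in which the bonds change. What do S5-C9 and C9-Br8 look like there? 48% into the stretch of the path in which the bonds change, the electronic energy at B3LYP-D3(BJ)/ma-def2-SVP (with p functions on hydrogen) in a conductor-like polarizable continuum model of acetonitrile stands at 12.8 kcal/mol above the complex of the two partners; S5-C9 is 2.47 Å long (bond order 0.39), C9-Br8 is 2.50 Å long (0.44). For its place on the path, the blind forecast that the transition state would be central holds: the two forming and breaking bonds have made 47% of their change in bond order at the transition state, on average: by that measure (under 40% early, over 60% late) it is central; where it lies on the way, in per cent of the stretch, is another measure. As to the sequence of the two bonds, the blind forecast that S5-C9 would change before C9-Br8 along the path has the numbers leaning against it: the bond orders put the breaking of C9-Br8 ahead, though not by enough on every measure for a firm call. The forecast that the path would run in one stage holds: along the path the bonds change in one stage.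

How high is the barrier? The calculation gives a barrier in electronic energy above the complex of the two partners at ωB97M-V/def2-TZVP//B3LYP-D3(BJ)/ma-def2-SVP (with p functions on hydrogen) in a conductor-like polarizable continuum model of acetonitrile that comes to 21.0 kcal/mol. Computed beside it is a barrier in electronic energy above the complex of the two partners at B3LYP-D3(BJ)/ma-def2-SVP (with p functions on hydrogen) in a conductor-like polarizable continuum model of acetonitrile that comes to 12.8 kcal/mol. The blind forecast of 18.0 kcal/mol for the barrier in electronic energy above the complex of the two partners at B3LYP-D3(BJ)/ma-def2-SVP (with p functions on hydrogen) in a conductor-like polarizable continuum model of acetonitrile lies 5.2 kcal/mol over the calculated value.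

Then back to S5, C9 and Br8. 95% into the stretch of the path in which the bonds change, the electronic energy at B3LYP-D3(BJ)/ma-def2-SVP (with p functions on hydrogen) in a conductor-like polarizable continuum model of acetonitrile stands at 0.8 kcal/mol below the complex of the two partners; S5-C9 is 1.98 Å long (bond order 0.85), C9-Br8 is 2.95 Å long (0.06). At 95% of that stretch the path is not yet at its end: the energy there lies 8.8 kcal/mol above the minimum at the product end of the path. The computed step has a -9.6 kcal/mol reaction energy in electronic energy between the minima at the two ends of the path at B3LYP-D3(BJ)/ma-def2-SVP (with p functions on hydrogen) in a conductor-like polarizable continuum model of acetonitrile.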